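The reactant, `CC(C)(C)O[C@:3]1(C)[CH2:8][O:7][C:9]1=O`, holds a four-membered ring. Going round it, the atoms are C3, C8, O7 and C9. C3 carries two groups outside the ring, a methyl group and a tert-butoxy group, the second bound through its ether oxygen. It is also the stereocentre of the molecule as drawn. Its neighbours in the ring are C8, a methylene carbon, and C9, the carbonyl carbon. C9 holds an oxygen outside the ring by a double bond and is bonded to the ring oxygen O7, and O7 in turn is bonded to C8.

The two sides of the step stand like this: `CC(C)(C)O[C@:3]1(C)[CH2:8][O:7][C:9]1=O>>CC(C)(C)O[C:3](C)=[C:9]=O.[CH2:8]=[O:7]`. As drawn, from left to right, this step is a [2+2] cycloreversion of a beta-lactone to a ketene and a carbonyl compound.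

Reading the two sides atom by atom, C3-C8 and O7-C9 break. C3-C9 rises to a double bond, and C8-O7 rises to a double bond. On the right, C3 still bears its methyl and tert-butoxy groups and C9 still bears its oxygen, all in the ketene, while C8 and O7 make up formaldehyde with the two hydrogens of the methylene. The ring is gone from both products.

The path can now be followed in numbers. In what comes, here the level is B3LYP-D3(BJ)/def2-SVP in the gas phase, energies are told in electronic energy and a barrier is measured from the minimum at the reactant end of the path, save where something else is named. Along with that, by bond order is meant the Wiberg bond order in the IAO basis.

Start with the two bonds that break, C3-C8 between C3 and the methylene carbon, and O7-C9 between the ring oxygen and the carbonyl carbon. What lengths and bond orders do they show partway along the path? Once 51% of the stretch of the path in which the bonds change lies behind, the electronic energy at B3LYP-D3(BJ)/def2-SVP in the gas phase has come to 40.3 kcal/mol above the minimum at the reactant end of the path; C3-C8 measures 2.10 Å (bond order 0.58), O7-C9 measures 1.48 Å (0.83).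

Where does the transition state lie? 78% of the stretch of the path in which the bonds change lies before the transition state.

How high does it stand above the reactant? The calculation finds a 55.9 kcal/mol barrier above the minimum at the reactant end of the path, in electronic energy at B3LYP-D3(BJ)/def2-SVP in the gas phase. Beside it stands a 61.8 kcal/mol barrier above the minimum at the reactant end of the path, in electronic energy at ωB97M-V/def2-TZVP//B3LYP-D3(BJ)/def2-SVP in the gas phase.

How far have the two breaking bonds changed by the transition state? The two breaking bonds have made 75% of their change in bond order at the transition state, on average: by that measure (under 40% early, over 60% late) it is late; where it lies on the way, in per cent of the stretch, is another measure. The path has a single stage.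

What remains of C3-C8 and O7-C9 near the close of the stretch in which the bonds change? Once 98% of the stretch of the path in which the bonds change lies behind, the electronic energy at B3LYP-D3(BJ)/def2-SVP in the gas phase has come to 50.7 kcal/mol above the minimum at the reactant end of the path; C3-C8 measures 2.59 Å (bond order 0.08), O7-C9 measures 2.38 Å (0.07). At 98% of that stretch the path is not yet at its end: the energy there lies 13.9 kcal/mol above the minimum at the product end of the path. The step comes out with a reaction energy that comes to 36.8 kcal/mol between the minima at the two ends of the path, in electronic energy at B3LYP-D3(BJ)/def2-SVP in the gas phase.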